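`C[N:3](C)[C@H:9](O)[N:8]=[C:1](N)N`

What is the barrier of this step at each of three levels of theory, and how far does each number lie from that of the level that supplied the geometries?

The ring of four reacting atoms at the saddle point runs through N3, C9, N8 and C1, and the reaction is `C[N:3](C)[C@H:9](O)[N:8]=[C:1](N)N>>C[N:3](C)[C:1](N)(N)/[N:8]=[CH:9]\O`. In the reactant, C9 bears the hydroxyl group, a hydrogen, N8 and N3 of the dimethylamino group, while N8 is doubly bonded to C1, which carries two amino groups. In the product, C1 bears N3, both amino groups and N8, and C9 keeps its hydroxyl group and its hydrogen. Reading across the arrow, N3-C1 forms and C9-N3 breaks in the same step. C1-N8 drops to a single bond and C9-N8 rises to a double bond. The stereocentre drawn at C9 is gone in the product.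

The saddle point and the minima on both sides were optimised at B3LYP-D3(BJ)/def2-SVP. The other two levels, M06-2X/def2-TZVP and ωB97M-V/def2-TZVP, are single points on those structures. How high is the barrier at each level? What separates the two minima at each level? And how far does each single point lie from the level of the geometries?

What follows is electronic energy at B3LYP-D3(BJ)/def2-SVP in the gas phase wherever nothing else is named, with each barrier counted from the minimum at the reactant end of the path. The reference value for this rearrangement is a 58.9 kcal/mol barrier in electronic energy above the minimum at the reactant end of the path at B3LYP-D3(BJ)/def2-SVP in the gas phase. The single point on the same set of structures yields a 59.8 kcal/mol barrier in electronic energy above the minimum at the reactant end of the path at M06-2X/def2-TZVP//B3LYP-D3(BJ)/def2-SVP in the gas phase. The remaining single point gives a 58.3 kcal/mol barrier in electronic energy above the minimum at the reactant end of the path at ωB97M-V/def2-TZVP//B3LYP-D3(BJ)/def2-SVP in the gas phase.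

Now the two ends of the path. The rearrangement has a reaction energy in electronic energy between the minima at the two ends of the path at B3LYP-D3(BJ)/def2-SVP in the gas phase that comes to 18.4 kcal/mol. The next single point yields a reaction energy in electronic energy between the minima at the two ends of the path at M06-2X/def2-TZVP//B3LYP-D3(BJ)/def2-SVP in the gas phase that comes to 17.5 kcal/mol. The remaining one gives a reaction energy in electronic energy between the minima at the two ends of the path at ωB97M-V/def2-TZVP//B3LYP-D3(BJ)/def2-SVP in the gas phase that comes to 17.0 kcal/mol.

The shifts of the barrier come in the same order of levels. Set against B3LYP-D3(BJ)/def2-SVP, M06-2X/def2-TZVP//B3LYP-D3(BJ)/def2-SVP moves the barrier, counted from the minimum at the reactant end of the path, by 1.0 kcal/mol, which counts as about the same, both in electronic energy in the gas phase. The remaining level completes the comparison: set against B3LYP-D3(BJ)/def2-SVP, ωB97M-V/def2-TZVP//B3LYP-D3(BJ)/def2-SVP moves the barrier, counted from the minimum at the reactant end of the path, by 0.6 kcal/mol, which counts as about the same, both in electronic energy in the gas phase.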